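`[H]/[N:4]=[C:8]([C:6](=C)C)/[C:5](C)=[N:2]\[NH2:1]`

Start with the ring of atoms in which the bonds change. At the saddle point the reacting atoms form a ring of six: H1, N1, N2, C5, C8 and C6. Here is the whole step, with labels: `[H]/[N:4]=[C:8]([C:6](=C)C)/[C:5](C)=[N:2]\[NH2:1]>>[H]/[N:1]=[N:2]/[C:5](C)=[C:8]=[NH:4].C=[CH:6]C`.

What do you read off the reactant `[H]/[N:4]=[C:8]([C:6](=C)C)/[C:5](C)=[N:2]\[NH2:1]`? N1 carries H1 and is bonded to N2. N2 is doubly bonded to C5, C5 is joined to C8, and C8 holds both the imine nitrogen N4 and the isopropenyl carbon C6. Now look at the two products, `[H]/[N:1]=[N:2]/[C:5](C)=[C:8]=[NH:4]` and `C=[CH:6]C`. Which bonds must go? N1-H1 breaks and C8-C6 breaks. Which bond is new? C6-H1 forms, so the hydrogen ends on the carbon that leaves, and that fragment departs as propene. Within the chain that stays, N1-N2 rises to a double bond, C5-N2 drops to a single bond, and C8-C5 rises to a double bond. One molecule becomes two.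

You now have the step. How high is the barrier, and how much does that number move when the level of theory changes? One word on the procedure: the saddle point and the minima on both sides of it were optimised at B3LYP-D3(BJ)/def2-SVP, and every other level is a single point on those geometries. A convention is needed too: unless something else is named, an energy here is an electronic energy at B3LYP-D3(BJ)/def2-SVP in the gas phase, and a barrier is counted from the minimum at the reactant end of the path.

For the climb from the reactant, the calculation gives a barrier of 62.9 kcal/mol in electronic energy above the minimum at the reactant end of the path at B3LYP-D3(BJ)/def2-SVP in the gas phase. And the way across to the products? The calculation gives a reaction energy of 35.5 kcal/mol in electronic energy between the minima at the two ends of the path at B3LYP-D3(BJ)/def2-SVP in the gas phase.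

Take the same functional with its dispersion term removed. The calculation then gives a barrier of 63.2 kcal/mol in electronic energy above the minimum at the reactant end of the path at B3LYP/def2-SVP//B3LYP-D3(BJ)/def2-SVP in the gas phase. As for that term, at B3LYP-D3(BJ)/def2-SVP, in electronic energy, the D3(BJ) dispersion term moves the barrier, counted from the minimum at the reactant end of the path, by 0.3 kcal/mol, which counts as about the same. The reaction energy also has its value here, and the calculation gives a reaction energy of 32.7 kcal/mol in electronic energy between the minima at the two ends of the path at B3LYP/def2-SVP//B3LYP-D3(BJ)/def2-SVP in the gas phase.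

Next functional, next basis set. What happens to the barrier? According to the calculation, going from B3LYP-D3(BJ)/def2-SVP to M06-2X/def2-TZVP//B3LYP-D3(BJ)/def2-SVP, in electronic energy in the gas phase, raises the barrier, counted from the minimum at the reactant end of the path, by 6.1 kcal/mol. That leaves you with a barrier of 68.9 kcal/mol in electronic energy above the minimum at the reactant end of the path at M06-2X/def2-TZVP//B3LYP-D3(BJ)/def2-SVP in the gas phase. For the two ends of the path the calculation gives a reaction energy of 34.5 kcal/mol in electronic energy between the minima at the two ends of the path at M06-2X/def2-TZVP//B3LYP-D3(BJ)/def2-SVP in the gas phase.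

One functional remains, on that same basis set. For the two ends the calculation gives a reaction energy of 34.4 kcal/mol in electronic energy between the minima at the two ends of the path at ωB97M-V/def2-TZVP//B3LYP-D3(BJ)/def2-SVP in the gas phase. For the climb it gives a barrier of 69.6 kcal/mol in electronic energy above the minimum at the reactant end of the path at ωB97M-V/def2-TZVP//B3LYP-D3(BJ)/def2-SVP in the gas phase. And the shift against the geometry's own level? By the calculation, going from B3LYP-D3(BJ)/def2-SVP to ωB97M-V/def2-TZVP//B3LYP-D3(BJ)/def2-SVP, in electronic energy in the gas phase, raises the barrier, counted from the minimum at the reactant end of the path, by 6.7 kcal/mol.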